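The two reactions as drawn: `O=[N+]([O-])c1cc[c:8]([S@@+:3]([CH2-:2])[CH2:7][CH3:5])cc1>>O=[N+]([O-])c1cc[c:8]([S:3][CH3:2])cc1.[CH2:7]=[CH2:5]` and `F[C:8](F)(F)[S@+:3]([CH2-:2])[CH2:7][CH3:5]>>F[C:8](F)(F)[S:3][CH3:2].[CH2:7]=[CH2:5]`.

The two reactions shown share their class: either one, taken from left to right as drawn, is an alpha',beta elimination of a free sulfonium ylide over five centres, the ylide carbon taking the beta hydrogen, giving an alkene and a sulfide.

The single change between the two structures is the group on S3: a 4-nitrophenyl group in the 4-nitrophenyl member, a trifluoromethyl group in the trifluoromethyl member. In each, C8 is the atom of that group bonded to S3. On the left-hand side of each reaction stands one molecule, the ylide, in which S3 carries a formal positive charge and the methylene carbon C2 a formal negative charge; S3 also bears an ethyl group, joined through C7, with H5 on its terminal carbon C5. On the right-hand side stand two molecules: the sulfide, in which S3 and C2 carry no formal charge and C2 is a methyl carbon bearing the former H5, and ethene, made up of C7 and C5. In both reactions H5-C2 forms. H5-C5 breaks, and C7-S3 breaks. C5-C7 rises to a double bond. The changed group stands on S3 on both sides, in the ylide and in the sulfide, and S3 is an atom whose bonds change. Ethene holds no part of that group. In the 4-nitrophenyl member the nitro group lies further off, on the ring carbon para to C8; in the trifluoromethyl member the three fluorine atoms stand on C8, next to S3.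

Both reaction energies are defined alike: the difference between the separate, relaxed molecules of the two sides, with the left-hand side subtracted; structures are not part of the comparison: reactants and products are the gas-phase ones in both media; the four reaction energies are electronic energies, computed at B3LYP-D3(BJ)/def2-SVP; which member has the lower, that is the more negative, reaction energy is said only for differences above 1.0 kcal/mol.

The 4-nitrophenyl member has a reaction energy of -31.4 kcal/mol in the gas phase, the trifluoromethyl member one of -29.5 kcal/mol: a difference of 1.9 kcal/mol, and the 4-nitrophenyl member lies lower.

In a conductor-like polarizable continuum model of toluene the reaction energy of the 4-nitrophenyl member is -31.8 kcal/mol and that of the trifluoromethyl member -29.6 kcal/mol; the 4-nitrophenyl member's reaction energy is the lower of the two, by 2.2 kcal/mol.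

Run the trifluoromethyl member's reaction forwards and the 4-nitrophenyl member's backwards, on paper: the energy of that exchange is the trifluoromethyl member's reaction energy less the 4-nitrophenyl member's.

The step from the gas phase to the conductor-like model of toluene changes the reaction energy of the 4-nitrophenyl member by -0.4 kcal/mol and that of the trifluoromethyl member by -0.1 kcal/mol; the difference reads +1.9 kcal/mol in the gas phase and +2.2 kcal/mol in the conductor-like model of toluene and so changes by 0.3 kcal/mol.

For this class the count runs over 45 pairs, which draw on 38 reactions: 0.2 kcal/mol is the median size of a difference's change, 0.5 kcal/mol that of a reaction energy's shift; in eight pairs out of ten the change is 0.5 kcal/mol or less; a lower member can be named in the gas phase in 33 pairs: in the conductor-like model of toluene the same member is lower in 32, the other in none, and the call is too close in 1; this pair was itself counted for the class.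

If a pair is a new one of this class, no correction is applied: the difference in the gas phase is taken over in the conductor-like model of toluene, and eight times out of ten that misses by 0.5 kcal/mol or less; in 32 of the 33 ranked pairs the lower member stays the same; a difference changes by 0.2 kcal/mol in the median, a reaction energy on its own shifts by 0.5 kcal/mol: at least twice as much; the counts compare one setting with the other and give no verdict on the continuum model.

This pair's own difference changes by 0.3 kcal/mol between the two settings, within the rule's 0.5 kcal/mol; the 4-nitrophenyl member stays the lower member, in the gas phase and in the conductor-like model of toluene.

How often such an estimate holds was counted on some computed cases of the class; for further cases it may hold less often.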